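`C[Si](C)(C)C[CH2:9][C:7]Cl`

A chlorine atom sits on C7 and a trimethylsilylmethyl group sits on C9 in the reaction before you: `C[Si](C)(C)C[CH2:9][C:7]Cl>>C[Si](C)(C)C/[CH:9]=[CH:7]\Cl`. The step drawn here, read from left to right, is a 1,2-shift of hydrogen in a singlet carbene. What is the reactant, then? Read it along its chain: a silicon atom with three methyl groups, a methylene carbon, then C9, then C7, and the chlorine atom at the end. How many bonds does C7 have as drawn? Two, one to C9 and one to chlorine, and it carries no hydrogen at all. That makes C7 the carbene carbon. And what does C9 carry? Besides C7 and the methylene carbon it has two hydrogens, and one of them is called H9 here. Which bonds change? Take them one at a time. H9-C9 breaks. H9-C7 forms. C9-C7 rises to a double bond. What about the rest of the molecule? You find the silicon atom, its three methyl groups, the methylene carbon and the carbon-chlorine bond on both sides of the arrow, each with the same connections. Now look at the product, `C[Si](C)(C)C/[CH:9]=[CH:7]\Cl`. What is new in it? C9 and C7 are joined by a double bond, C7 now bears chlorine and the former H9, and C9 bears one hydrogen and the methylene carbon. As drawn, the chlorine atom and the methylene carbon stand on the same side of that double bond. The geometries come from B3LYP-D3(BJ)/def2-SVP; the barriers, electronic energies in the gas phase, count from the reactant at its lowest located minimum. This step's barrier is 4.5 kcal/mol at B3LYP/def2-SVP and 4.8 kcal/mol at B3LYP-D3(BJ)/def2-SVP: it moves by +0.3 kcal/mol. Its class, 117 steps computed alike, has a median of +0.3 kcal/mol for that change, with eight of ten from 0.0 kcal/mol to +1.3 kcal/mol: this step lies inside that span. A small median move, +0.3 kcal/mol: what counts on a next step of this class computed alike is the allowance, 1.0 kcal/mol around the barrier at B3LYP/def2-SVP with the median added: it held in eight of ten or more of these steps. For this step the sum is 4.8 kcal/mol and the barrier at B3LYP-D3(BJ)/def2-SVP 4.8 kcal/mol: 0.0 kcal/mol apart, within the allowance; taken as it is, the barrier at B3LYP/def2-SVP misses that at B3LYP-D3(BJ)/def2-SVP by 0.3 kcal/mol; this step is one of the 117 steps counted.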